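Question: which bonds change at the reacting atoms of this step, and how does the step stand within its class?

On the left stands `C/[N:8]=[C:1](\C(F)(F)F)[O:9][c:5]1ccc([N+](=O)[O-])cc1`, an aryl imidate. Its C1 carries a trifluoromethyl group, is double-bonded to N8 and is single-bonded to O9; N8 carries a methyl group; O9 links C1 to C5, a carbon of a benzene ring. The ring has a nitro group para to C5, and the two ring carbons next to C5 each bear a hydrogen. On the right stands `C[N:8]([C:1](C(F)(F)F)=[O:9])[c:5]1ccc([N+](=O)[O-])cc1`, an amide.

The step drawn here, read from left to right, is a Chapman rearrangement.

The atoms O9, C1 and N8 form a chain in both structures, with C1 in the middle, and the aryl carbon is attached at one end of that chain on the left and at the other end on the right. C5 passes from O9 to N8: C5-N8 forms and C5-O9 breaks. Within the chain, O9-C1 rises to a double bond and C1-N8 drops to a single bond. In the product, N8 is the amide nitrogen, bonded to three carbons: the methyl carbon, C1 and C5. O9 is the carbonyl oxygen of that amide, with C1 as its one neighbour. The two sides have the same molecular formula.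

Both levels are run on one set of geometries, from B3LYP-D3(BJ)/def2-SVP; the comparison is of electronic energies in the gas phase; each reaction energy is taken between the reactant and the product, each at its lowest located minimum.

From B3LYP-D3(BJ)/def2-SVP to B3LYP-D3(BJ)/def2-TZVP this step's reaction energy goes from -19.8 kcal/mol to -19.2 kcal/mol; the shift is +0.6 kcal/mol.

In this class, with 151 steps counted, the same change of level shifts the reaction energy by +1.0 kcal/mol in the median, by +0.2 kcal/mol to +1.6 kcal/mol in eight of ten; among those counted, this step lies inside that span.

On a further step of the class, the reaction energy at B3LYP-D3(BJ)/def2-TZVP is estimated as the one at B3LYP-D3(BJ)/def2-SVP plus 1.0 kcal/mol, give or take 0.8 kcal/mol (how far that span reaches from its median); the margin tells how well the one level can stand in for the other in this class, not how accurate either is.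

Worked on this step, -19.8 kcal/mol plus 1.0 kcal/mol makes -18.8 kcal/mol, where B3LYP-D3(BJ)/def2-TZVP gives -19.2 kcal/mol, a gap of 0.4 kcal/mol, inside the margin.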